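At the reactant end of the path we have two separate molecules, and every bond is still as drawn. One is a six-membered ring with four nitrogens and two carbons, `C[c:3]1[n:6][n:10][cH:2][n:8][n:4]1`. The other is a small alkene carrying a dimethylamide group, `CN(C)C(=O)[CH:11]=[CH2:5]`. Walk round the ring and you meet C3, N6, N10, C2, N8 and N4. C3 carries the methyl group and C2 carries a hydrogen. The two carbons stand opposite each other across the ring, with the pair N6 and N10 on one side and the pair N4 and N8 on the other. In the alkene, C11 carries the dimethylamide group and C5 is the methylene end.

The drawn product is `CN(C)C(=O)[C@H:11]1[C@H:2]2[N:10]=[N:6][C@:3](C)([N:4]=[N:8]2)[CH2:5]1`. As drawn, from left to right, this step is a Diels-Alder reaction of an azine with an alkene.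

Read the two sides against each other and two bonds form, C3-C5 and C2-C11. C5-C11 drops to a single bond. N4-N8 and N6-N10 each rise to a double bond, while C3-N4, C3-N6, N8-C2 and N10-C2 drop to single bonds. C3 and C2 end up as bridgeheads, each with four single bonds, joined by three links: N4 with N8, N6 with N10, and C5 with C11. Nothing leaves the molecule in this step.

What the drawings leave open is the energy of this change and the way the two new bonds grow along the path. Read every energy as electronic energy at B3LYP-D3(BJ)/def2-SVP in the gas phase unless the sentence names something else, and every barrier as measured from the complex of the two partners. Bond orders are Wiberg bond orders in the IAO basis.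

The atoms to watch are C3 and C5, and C2 and C11. Once 2% of the stretch of the path in which the bonds change lies behind, the electronic energy at B3LYP-D3(BJ)/def2-SVP in the gas phase has come to 9.1 kcal/mol above the complex of the two partners; C3-C5 measures 2.63 Å (bond order 0.05), C2-C11 measures 2.70 Å (0.05).

Where does the transition state lie? The transition state lies at 54% of the stretch of the path in which the bonds change.

How high is it? The climb to that point comes out as a barrier of 19.3 kcal/mol above the complex of the two partners, in electronic energy at B3LYP-D3(BJ)/def2-SVP in the gas phase. Beside it stands a barrier of 20.6 kcal/mol above the complex of the two partners, in electronic energy at ωB97M-V/def2-TZVP//B3LYP-D3(BJ)/def2-SVP in the gas phase.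

How far have the two forming bonds moved at that point? At the transition state the two forming bonds stand, on average, at 40% of their change in bond order; under 40% counts as early and over 60% as late, so it is central; the per cent of the stretch measures something else, the place on the way. Along the path the bonds change in one stage.

Look again at C3-C5 and C2-C11. Once 75% of the stretch of the path in which the bonds change lies behind, the electronic energy at B3LYP-D3(BJ)/def2-SVP in the gas phase has come to 12.5 kcal/mol above the complex of the two partners; C3-C5 measures 1.87 Å (bond order 0.68), C2-C11 measures 1.97 Å (0.62).

The path goes on beyond the point at 75% of that stretch: the energy there is still 24.2 kcal/mol above the minimum at the product end of the path. The step as a whole comes out with a -11.7 kcal/mol reaction energy between the minima at the two ends of the path, in electronic energy at B3LYP-D3(BJ)/def2-SVP in the gas phase. For steps of this kind the more reliable ωB97M-V/def2-TZVP puts the reaction energy about 6 kcal/mol lower than B3LYP-D3(BJ)/def2-SVP does, which would make it about -18 kcal/mol for this step.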